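What barrier belongs to the ring closure `C/[C:3](O)=[CH:1]\[C:8](O)=[CH:4]/N>>C[C@@:3]1(O)[CH:1]=[C:8](O)[C@@H:4]1N`, and what does it say for a next step of its kind? As drawn, C3 carries a methyl group and a hydroxyl group, C8 a hydroxyl group, C4 an amino group and one hydrogen, and C1, between C3 and C8, one hydrogen. This step is classed by the bonds that change in it: a carbon-carbon bond forms, a carbon-carbon single bond becomes a double bond and two carbon-carbon double bonds become single bonds; the other members are steps that start from one molecule, taken from a public data set and computed anew, that share this pattern. Of a structure only the changing bonds, and which of them have an atom in common, decide on membership; 10 non-hydrogen atoms is the largest member's size. The reactant is a neutral open-chain conjugated diene, with its two double bonds, C3-C1 and C8-C4, joined through the single bond C8-C1. The termini of the diene are C3 and C4, and C3-C4 forms between them. C3-C1 drops to a single bond, C8-C4 drops to a single bond, and C8-C1 rises to a double bond. At the saddle point the reacting atoms C3, C1, C8 and C4 form a ring of four atoms. The product `C[C@@:3]1(O)[CH:1]=[C:8](O)[C@@H:4]1N` is a cyclobutene. C3 now bears its methyl and hydroxyl groups on a saturated ring carbon, C4 bears its amino group on another, and the hydroxyl group of C8 stands on the ring double bond. C3 and C4 are drawn as stereocentres, each with a defined configuration. Barriers from the minimum at the reactant end of the path, in electronic energy, in the gas phase, on geometries optimised at B3LYP-D3(BJ)/def2-SVP. From B3LYP-D3(BJ)/def2-SVP to ωB97M-V/def2-TZVP this step's barrier goes from 41.2 kcal/mol to 42.8 kcal/mol: by +1.6 kcal/mol. Eight of ten of the 388 steps of its class computed alike show a move between -0.1 kcal/mol and +2.5 kcal/mol, with a median of +1.2 kcal/mol: this step lies inside that span. Here the allowance outweighs the class's median move, +1.2 kcal/mol; take the barrier at B3LYP-D3(BJ)/def2-SVP of a next step computed alike and add the median of its class; the barrier at ωB97M-V/def2-TZVP should lie within 1.3 kcal/mol of that: of the steps counted, eight of ten or more bear that out. Taken as it is, this step's barrier at B3LYP-D3(BJ)/def2-SVP misses the one at ωB97M-V/def2-TZVP by 1.6 kcal/mol; adding the median gives 42.4 kcal/mol and leaves 0.4 kcal/mol: within the allowance. This step belongs to the 388 steps counted.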